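`C[C@H:1]1[C:4](=[O:9])[CH2:2][CH:3]=[C:7]1C(F)(F)F>>C/[CH:1]=[C:7](\C(F)(F)F)[CH:3]=[CH2:2].[C-:4]#[O+:9]`

`C[C@H:1]1[C:4](=[O:9])[CH2:2][CH:3]=[C:7]1c1ccccc1F>>C/[CH:1]=[C:7](\c1ccccc1F)[CH:3]=[CH2:2].[C-:4]#[O+:9]`

The pair shown is made of two reactions of a single class: each time, from left to right as drawn, a cheletropic loss of carbon monoxide from a cyclic ketone to a diene.

The trifluoromethyl member carries a trifluoromethyl group on C7 where the 2-fluorophenyl member carries a 2-fluorophenyl group; this is the single change between the two structures. Each left-hand side is one molecule, a five-membered cyclic ketone with C1, C4, C2, C3 and C7 as its ring atoms. C4 is the carbonyl carbon and bears O9; its ring neighbours are C1, which carries a methyl group, and C2, a methylene carbon. Each right-hand side is two molecules: carbon monoxide, made up of C4 and O9, and an open-chain diene whose four-carbon backbone runs C1, C7, C3, C2. C1-C4 and C2-C4 are gone on the right-hand side, so the ring is open. C1-C7 rises to a double bond, and C3-C2 rises to a double bond, while C7-C3 drops to a single bond. C4-O9 is a triple bond on the right-hand side, with a formal negative charge on C4 and a formal positive charge on O9. The changed group stands on C7 on both sides, and C7 is itself an atom whose bonds change. On the left-hand side C7 is separated from C4 by C1; on the right-hand side it is an inner carbon of the diene.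

Reaction energies are ranked with their signs, the more negative being the lower, and not ranked at 1.0 kcal/mol or less apart; one definition serves both members: right-hand side less left-hand side, taken between the separate, relaxed molecules of the two sides; the four reaction energies are electronic energies, computed at B3LYP-D3(BJ)/def2-SVP; the same structures, those optimised in the gas phase, are used in both media.

For the reaction energy in the gas phase the calculation returns 32.3 kcal/mol for the trifluoromethyl member and 30.4 kcal/mol for the 2-fluorophenyl member, so that the 2-fluorophenyl member lies 1.9 kcal/mol lower.

In a conductor-like polarizable continuum model of acetonitrile, 34.2 kcal/mol is computed as the reaction energy of the trifluoromethyl member, 32.3 kcal/mol as that of the 2-fluorophenyl member; the difference comes to 1.9 kcal/mol, and the lower value belongs to the 2-fluorophenyl member.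

The difference, the 2-fluorophenyl member's reaction energy less the trifluoromethyl member's, is what a formal exchange would cost or give: the 2-fluorophenyl member's reaction forwards together with the trifluoromethyl member's backwards.

The trifluoromethyl member's reaction energy shifts by +1.9 kcal/mol between the gas phase and the conductor-like model of acetonitrile; the 2-fluorophenyl member's shifts by +1.9 kcal/mol; the difference is -1.9 kcal/mol both times: unchanged to the tenth.

From 264 reactions of this class 320 pairs were formed and counted: the median shift of a reaction energy is 2.3 kcal/mol in size, the median change of a difference 0.4 kcal/mol; eight in ten differences change by 0.9 kcal/mol or less; of 192 pairs with a lower member in the gas phase, that member is still the lower in the conductor-like model of acetonitrile in 175, the other one in none, and the call is too close in 17; this pair is one of the pairs counted for the class.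

On a further pair from this class, carry the difference in the gas phase over unchanged; eight times out of ten the difference in the conductor-like model of acetonitrile lies within 0.9 kcal/mol of that; the ranking is kept in 175 of 192 ranked pairs; for a single reaction energy the median shift is 2.3 kcal/mol: at least twice a difference's 0.4 kcal/mol; whether the continuum model is right in itself, these counts do not say.

In this pair the difference is the same to the tenth at both settings, within the rule's 0.9 kcal/mol; and the 2-fluorophenyl member keeps the lower reaction energy from the gas phase to the conductor-like model of acetonitrile.

How often such an estimate holds was counted on some computed cases of the class; for further cases it may hold less often.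

B3LYP-D3(BJ)/def2-SVP puts the gas-phase reaction energies too high: on the same geometries ωB97M-V/def2-TZVP gives +27.6 kcal/mol for the trifluoromethyl member and +25.1 kcal/mol for the 2-fluorophenyl member.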